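`O=[S:3]1(=O)[CH2:9][CH:8]=[CH:5][C:10](c2ccc(Cl)cc2)=[CH:1][CH2:6]1`

The bonds to break are C9-S3 and C6-S3, and we read them off the drawing: `O=[S:3]1(=O)[CH2:9][CH:8]=[CH:5][C:10](c2ccc(Cl)cc2)=[CH:1][CH2:6]1>>O=[S:3]=O.Clc1ccc(/[C:10](=[CH:5]/[CH:8]=[CH2:9])[CH:1]=[CH2:6])cc1`. As drawn, from left to right, this step is a cheletropic loss of sulfur dioxide from a 2,7-dihydrothiepine 1,1-dioxide to a hexa-1,3,5-triene whose middle double bond is cis along the chain.

Let us walk round the ring on the board. It runs S3, C9, C8, C5, C10, C1, C6 and back to S3, a ring of seven atoms, and C10 carries the chlorophenyl group. Both breaking bonds start from S3, which leaves with its two oxygens. The six ring carbons stay behind as an open chain. Along that chain, C9-C8 rises to a double bond. C5-C10 rises to a double bond, and C1-C6 rises to a double bond. C8-C5 drops to a single bond, and C10-C1 drops to a single bond.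

We take the saddle point of this step and the minima on both sides as optimised at B3LYP-D3(BJ)/def2-SVP in the gas phase. Every other level we use is a single point on those structures. How high is the barrier at the geometry's own level, and what does each other level give for the same saddle point? Energies are given in electronic energy at B3LYP-D3(BJ)/def2-SVP in the gas phase, unless something else is named, and a barrier is counted from the reactant at its lowest located minimum. Our starting number is a barrier of 23.3 kcal/mol in electronic energy above the reactant at its lowest located minimum at B3LYP-D3(BJ)/def2-SVP in the gas phase. The first single point gives a barrier of 24.0 kcal/mol in electronic energy above the reactant at its lowest located minimum at B3LYP/6-31G(d)//B3LYP-D3(BJ)/def2-SVP in the gas phase. Next on the board we write a barrier of 25.8 kcal/mol in electronic energy above the reactant at its lowest located minimum at B3LYP-D3(BJ)/6-31G(d)//B3LYP-D3(BJ)/def2-SVP in the gas phase. The third single point yields a barrier of 34.3 kcal/mol in electronic energy above the reactant at its lowest located minimum at ωB97X-D/6-311+G(d,p)//B3LYP-D3(BJ)/def2-SVP in the gas phase. The fourth yields a barrier of 38.9 kcal/mol in electronic energy above the reactant at its lowest located minimum at ωB97X-D/def2-TZVP//B3LYP-D3(BJ)/def2-SVP in the gas phase.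

Now the two ends of the step: what separates the ring from its two products? Our starting entry here is a 13.7 kcal/mol reaction energy in electronic energy between the separate, relaxed molecules of the two sides at B3LYP-D3(BJ)/def2-SVP in the gas phase. The first single point brings an 8.0 kcal/mol reaction energy in electronic energy between the separate, relaxed molecules of the two sides at B3LYP/6-31G(d)//B3LYP-D3(BJ)/def2-SVP in the gas phase. Beside it we note a 16.8 kcal/mol reaction energy in electronic energy between the separate, relaxed molecules of the two sides at B3LYP-D3(BJ)/6-31G(d)//B3LYP-D3(BJ)/def2-SVP in the gas phase. The third entry is a 17.0 kcal/mol reaction energy in electronic energy between the separate, relaxed molecules of the two sides at ωB97X-D/6-311+G(d,p)//B3LYP-D3(BJ)/def2-SVP in the gas phase. The fourth entry is a 21.2 kcal/mol reaction energy in electronic energy between the separate, relaxed molecules of the two sides at ωB97X-D/def2-TZVP//B3LYP-D3(BJ)/def2-SVP in the gas phase.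

Back to the barrier, then: how far does each single point stand from our starting number? We keep the same order on the board. In electronic energy in the gas phase, the change from B3LYP-D3(BJ)/def2-SVP to B3LYP/6-31G(d)//B3LYP-D3(BJ)/def2-SVP moves the barrier, counted from the reactant at its lowest located minimum, by 0.7 kcal/mol, which counts as about the same. For the second single point, in electronic energy in the gas phase, the change from B3LYP-D3(BJ)/def2-SVP to B3LYP-D3(BJ)/6-31G(d)//B3LYP-D3(BJ)/def2-SVP raises the barrier, counted from the reactant at its lowest located minimum, by 2.5 kcal/mol. For the third, in electronic energy in the gas phase, the change from B3LYP-D3(BJ)/def2-SVP to ωB97X-D/6-311+G(d,p)//B3LYP-D3(BJ)/def2-SVP raises the barrier, counted from the reactant at its lowest located minimum, by 11.0 kcal/mol. And for the fourth, in electronic energy in the gas phase, the change from B3LYP-D3(BJ)/def2-SVP to ωB97X-D/def2-TZVP//B3LYP-D3(BJ)/def2-SVP raises the barrier, counted from the reactant at its lowest located minimum, by 15.6 kcal/mol.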